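Which groups sit on or next to the reacting atoms of `CO[C:9](=[O:4])[CH-:7][N+:2]#[C:3]c1ccccc1Cl>>CO[c:9]1[o:4][c:3](-c2ccccc2Cl)[n:2][cH:7]1`?

As drawn, from left to right, this step is a ring closure of a C-acyl nitrile ylide to an oxazole.

In the ylide, C3 carries the phenyl ring, with its chlorine on an ortho carbon, and is triply bonded to N2, which bears the formal positive charge. N2 is joined to C7, a carbon with one hydrogen and the formal negative charge. C7 is bonded to C9, the carbonyl carbon of the methyl ester, which holds O4 as its carbonyl oxygen and also carries the methoxy group.

What stands on the product side? The neutral oxazole `CO[c:9]1[cH:7][n:2][c:3](-c2ccccc2Cl)[o:4]1` has a five-membered ring of one oxygen, one nitrogen and three carbons. The chlorophenyl ring sits on C3, between O4 and N2; the methoxy group sits on C9, and the hydrogen on C7.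

Which bonds are new, and which are gone? C3-O4 forms and closes the ring. With the ring of the product drawn in alternating bonds, C3-N2 is a double bond in place of the triple one, C7-C9 rises to a double bond, and C9-O4 drops to a single bond. No connection between labelled atoms is gone. The formal charges on N2 and C7 have no counterpart in the product.

All energies are electronic energies in the gas phase; reaction energies are differences between the reactant and the product, each at its lowest located minimum; both levels are run on one set of geometries, from B3LYP-D3(BJ)/def2-SVP.

For this step the calculation gives a reaction energy of -20.4 kcal/mol at B3LYP-D3(BJ)/def2-SVP and of -27.0 kcal/mol at ωB97M-V/def2-TZVP, a shift of -6.6 kcal/mol.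

Over 54 counted steps of this class, the shift has a median of -7.9 kcal/mol, eight of ten from -8.7 kcal/mol to -6.6 kcal/mol; this step is among those counted and lies at the upper end of that span.

As to a further step of the class, the estimate of the reaction energy at ωB97M-V/def2-TZVP is the value at B3LYP-D3(BJ)/def2-SVP less 7.9 kcal/mol; 1.3 kcal/mol is the margin (how far that span reaches from its median); what the margin covers is the shift's spread among the counted steps, not the error of either level.

Worked on this step, -20.4 kcal/mol less 7.9 kcal/mol makes -28.3 kcal/mol, where ωB97M-V/def2-TZVP gives -27.0 kcal/mol, a gap of 1.3 kcal/mol, inside the margin; if the 7.9 kcal/mol is left out, the gap comes to 6.6 kcal/mol.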